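Let us look at what sits around the reacting atoms in `CC(C)(C)[C:5](=O)[C:4]1(C)[CH:9]=[CH:7][CH:3]=[CH:1]1>>CC(C)(C)[C:5](=O)[C@@H:9]1[C:4](C)=[CH:1][CH:3]=[CH:7]1`. On the left, C4 is a ring carbon that carries a methyl group and the acyl carbon C5, and C5 in turn carries the carbonyl oxygen and a tert-butyl group. C9, a ring neighbour of C4, carries one hydrogen. C1, the other ring neighbour of C4, also carries one hydrogen. The ring of the reactant has five carbon atoms, with its two double bonds drawn at C9-C7 and C3-C1.

On the right, the acyl group stands on C9, and the methyl group stays on C4. C5-C9 forms and C5-C4 breaks. C4-C1 rises to a double bond and C7-C3 rises to a double bond, while C9-C7 drops to a single bond and C3-C1 drops to a single bond.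

The step drawn here, read from left to right, is a [1,5]-sigmatropic shift of an acyl group around a cyclopentadiene ring.

How high is the saddle point of this shift? And how far does that number differ from level to level? We have the saddle point and the minima on both sides as optimised at B3LYP-D3(BJ)/def2-SVP, and every other level is a single point on those geometries. What follows is electronic energy at B3LYP-D3(BJ)/def2-SVP in the gas phase, with each barrier counted from the reactant at its lowest located minimum, wherever nothing else is named.

We take the shifts now, starting with the level whose name differs from that of the optimisation in the basis set alone. Going from B3LYP-D3(BJ)/def2-SVP to B3LYP-D3(BJ)/6-31G(d)//B3LYP-D3(BJ)/def2-SVP, in electronic energy in the gas phase, moves the barrier, counted from the reactant at its lowest located minimum, by 0.0 kcal/mol: the two values count as about the same. Two levels remain, and each carries another functional and another basis set. Going from B3LYP-D3(BJ)/def2-SVP to M06-2X/def2-TZVP//B3LYP-D3(BJ)/def2-SVP, in electronic energy in the gas phase, raises the barrier, counted from the reactant at its lowest located minimum, by 1.3 kcal/mol. For the remaining one, going from B3LYP-D3(BJ)/def2-SVP to ωB97X-D/6-311+G(d,p)//B3LYP-D3(BJ)/def2-SVP, in electronic energy in the gas phase, raises the barrier, counted from the reactant at its lowest located minimum, by 2.8 kcal/mol.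

Now we write the barriers themselves on the board, in the same order. The saddle point of this shift carries a 23.5 kcal/mol barrier in electronic energy above the reactant at its lowest located minimum at B3LYP-D3(BJ)/def2-SVP in the gas phase. Next comes a 23.5 kcal/mol barrier in electronic energy above the reactant at its lowest located minimum at B3LYP-D3(BJ)/6-31G(d)//B3LYP-D3(BJ)/def2-SVP in the gas phase. Then we have a 24.8 kcal/mol barrier in electronic energy above the reactant at its lowest located minimum at M06-2X/def2-TZVP//B3LYP-D3(BJ)/def2-SVP in the gas phase. The last entry in our column is a 26.3 kcal/mol barrier in electronic energy above the reactant at its lowest located minimum at ωB97X-D/6-311+G(d,p)//B3LYP-D3(BJ)/def2-SVP in the gas phase.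

What separates the two ends of the step, the acyl group on C4 and the acyl group on C9? We start with a reaction energy that comes to -4.9 kcal/mol in electronic energy between the reactant and the product, each at its lowest located minimum at B3LYP-D3(BJ)/def2-SVP in the gas phase. Next on the board stands a reaction energy that comes to -4.7 kcal/mol in electronic energy between the reactant and the product, each at its lowest located minimum at B3LYP-D3(BJ)/6-31G(d)//B3LYP-D3(BJ)/def2-SVP in the gas phase. Then we write a reaction energy that comes to -4.4 kcal/mol in electronic energy between the reactant and the product, each at its lowest located minimum at M06-2X/def2-TZVP//B3LYP-D3(BJ)/def2-SVP in the gas phase. The column closes with a reaction energy that comes to -4.9 kcal/mol in electronic energy between the reactant and the product, each at its lowest located minimum at ωB97X-D/6-311+G(d,p)//B3LYP-D3(BJ)/def2-SVP in the gas phase.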